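How high is the barrier of the step `C/[CH:8]=[C:6](/C)N.C[CH2:2][C:9](=O)O>>C[CH:8]([C:9](=O)O)[C:6](C)(N)[CH2:2]C` at each level of theory used for its saddle point?

Two bonds are made and one is broken: C2-C6 forms, C9-C8 forms and C2-C9 breaks. The double bond C6-C8 drops to a single bond in the same step. C9 is the carboxyl carbon of the acid, and C2 is the methylene carbon next to it. In the other molecule, C6 carries a methyl group and an amino group, and C8 carries one hydrogen and a methyl group. In the product the carboxyl group stands on C8, and the ethyl group, with C2 as its methylene end, stands on C6. At the saddle point the reacting atoms C2, C6, C8 and C9 form a ring of four atoms.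

That saddle point and the minima on both sides were optimised at B3LYP-D3(BJ)/def2-SVP in the gas phase. The levels B3LYP/def2-SVP and ωB97M-V/def2-TZVP are single points on those geometries.

Three questions stay open. What does the dispersion term do to the barrier? What does going to the remaining level do to it? How high is the barrier at each level?

For all that comes next, energies are given in electronic energy at B3LYP-D3(BJ)/def2-SVP in the gas phase, unless something else is named, and a barrier is counted from the separated molecules.

The shifts come before the barriers, and the dispersion term comes up to begin with. At B3LYP-D3(BJ)/def2-SVP, in electronic energy, the D3(BJ) dispersion term lowers the barrier, counted from the separated molecules, by 9.6 kcal/mol.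

Next comes the move to the remaining level. Going from B3LYP-D3(BJ)/def2-SVP to ωB97M-V/def2-TZVP//B3LYP-D3(BJ)/def2-SVP, in electronic energy in the gas phase, raises the barrier, counted from the separated molecules, by 4.1 kcal/mol.

Now the barriers themselves, in the same order of levels. With the saddle point and the minima on both sides kept as optimised at B3LYP-D3(BJ)/def2-SVP, the barrier in electronic energy above the separated molecules in the gas phase comes to 57.1 kcal/mol at B3LYP-D3(BJ)/def2-SVP, 66.7 kcal/mol at B3LYP/def2-SVP and 61.2 kcal/mol at ωB97M-V/def2-TZVP.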